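I read the drawing: `C1CCCN(CC1)[CH2:8][C@H:7]([O:1][C:5](=[O:6])C)C1Oc2ccccc2OC=1>>[C:5]([OH:6])(=[O:1])C.C1(/[CH:7]=[CH:8]/N2CCCCCC2)=COc2c(O1)cccc2`. C7 carries O1 of the acetate group and an alkene carbon of the ring. That alkene carbon also bears a ring oxygen. C8 carries H8 and the nitrogen of the amine. The amine ring has seven members. C5 is the carbonyl carbon, double-bonded to O6 and single-bonded to O1.

This is a loss of acetic acid from an acetate.

I count the changes. One bond forms: O6-H8. Two bonds break: O1-C7 and C8-H8. In the product, C5-O6 turns into a single bond, C5-O1 becomes a double bond, and C7-C8 becomes a double bond. That is my bookkeeping, and I move on.

What should these structures do? I turn to the blind forecast. The forecaster pictured a transition state like a tight ion pair. The forecaster reasoned that positive charge would build on C7. It thought the neighbouring ring alkene would share that charge, and that the far ring oxygen would donate through the double bond. The forecaster judged charge separation in the gas phase to be costly. The forecaster concluded that the barrier should be eased by C7 and should remain a price paid for separating charge. The forecaster expected O1-C7 to be largely broken at the transition state. The forecaster expected C8-H8 to be only moderately stretched, since the proton transfer should be the less advanced change.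

Now I need the geometry. In the reactant I find O1-C7 of length 1.45 Å at the reactant end of the path and C8-H8 measuring 1.08 Å at the path's reactant end. In the product I note O6-H8 measuring 0.98 Å at the product end of the path. The optimised saddle point has an O6-H8 separation of 1.53 Å and O1-C7 at 2.23 Å and C8-H8 at 1.22 Å at the transition state.

The guess of 2.30 Å for O1-C7 ended up 0.07 Å too long.

The guess of 1.28 Å for C8-H8 came out 0.06 Å too long.

Next I want bond orders. Bond orders are Wiberg values, by GFN2-xTB. For the three bonds that form or break, I read an O6-H8 bond order of 0.22 in the transition state, an O1-C7 bond order of 0.15 and a C8-H8 bond order of 0.57. Inside the acetate unit I read a C5-O6 bond order of 1.42 and a C5-O1 bond order of 1.50. Between the two carbons that lose their groups I read a C7-C8 bond order of 1.24.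

That settles the structure for me. How large is the barrier?

Both energies and geometries were computed with OrbMol v2, a neural network potential. The potential was trained to match ωB97M-V in def2-TZVPD. Electronic energies were corrected by a small network taught on like steps at the potential's target DFT level.

The zero is the minimum on the reactant side, with gas-phase free energy (298 K and 1 atm, low modes after Grimme).

The computation gives a barrier that comes to 42.0 kcal/mol. The path began from a single starting conformer.

The blind forecast of 35.0 kcal/mol for the barrier proved 7.0 kcal/mol too low.

Where does the step come out? I close my account with an energy change of -6.6 kcal/mol, between the two end minima, where the products lie together as one complex. Thermal terms come from the potential without the correction.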